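`C(c1nnc(-c2c(CCC)[n:1](-c3ccc(Cl)cc3)[c:5]([n:7]2)-[c:6]2[cH:4]cc(Cl)c[c:3]2[Cl:2])s1)(C)(C)C`
`c1(n[o:8][c:15]([c:14]1-[c:13]1ccc(cc1)OC)-[c:11]1[cH:9]c(Cl)c(c[c:12]1[OH:10])O)C(=O)NCC`
`Cl[c:16]1ccc[cH:21][c:18]1-[c:19]1[c:23](-[c:22]2ccc(OCC)cc2)ncc(N2CCC(NCC)(CC2)C(=O)N)[n:17]1`

An imidazole ring and a dichlorophenyl ring are joined by the single bond C6-C5 in case A, `C(c1nnc(-c2c(CCC)[n:1](-c3ccc(Cl)cc3)[c:5]([n:7]2)-[c:6]2[cH:4]cc(Cl)c[c:3]2[Cl:2])s1)(C)(C)C`. Around C6-C5 of case A, N1 bears an aryl ring, N7 is bare, C3 bears a chlorine and C4 bears a hydrogen. The aryl ring on N1 is a chlorophenyl, and the remaining imidazole carbons hold a propyl chain and a thiadiazole ring capped by a tert-butyl group.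

An isoxazole ring and a chlorinated dihydroxyphenyl ring are joined by the single bond C11-C15 in case B, `c1(n[o:8][c:15]([c:14]1-[c:13]1ccc(cc1)OC)-[c:11]1[cH:9]c(Cl)c(c[c:12]1[OH:10])O)C(=O)NCC`. Next to the axis of case B, C12 bears a hydroxy group, C9 bears a hydrogen, C14 bears an aryl ring and O8 is bare. The aryl ring at C14 is a methoxyphenyl, and the isoxazole carbon bonded to the ring nitrogen holds an ethyl amide.

A pyrazine ring and a chlorophenyl ring are joined by the single bond C19-C18 in case C, `Cl[c:16]1ccc[cH:21][c:18]1-[c:19]1[c:23](-[c:22]2ccc(OCC)cc2)ncc(N2CCC(NCC)(CC2)C(=O)N)[n:17]1`. Of the four atoms beside the axis of case C, C16 bears a chlorine, C21 bears a hydrogen, C23 bears an aryl ring and N17 is bare. The aryl ring at C23 is an ethoxyphenyl, and the opposite side of the pyrazine holds a piperidine through its ring nitrogen, with an ethylamino group and a carboxamide on the piperidine carbon across from that nitrogen.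

In each the step is a biaryl-type turn through the plane. Each axis joins a heteroaromatic ring to a benzene ring, and each benzene ring presents one substituted ortho position and one open one. On the heteroaromatic side, each axis has a bare ring heteroatom on one flank and an aryl-bearing atom on the other. How do the barriers rank across this set? OrbMol v2 (a neural network potential) supplied the energies and coordinates. The drawing leaves open which atoms pair in the plane, and the computed path settles it.

Going through the plane brings C3 of case A past N7 and C4 past N1. Where C3 of case A passes N7, the nearest approach is Cl2···N7 at 2.87 Å. The angle between the two ring planes of case A reads 1° at the top of the barrier, against about 65° in the starting form and about 80° in the final form.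

In the flat form of case B C12 lines up with O8, and C9 with C14. Where C12 of case B passes O8, the nearest approach is O10···O8 at 2.57 Å. In the starting form the angle between the two ring planes of case B is about 50°, at the top of the barrier 0°, in the final form about 50°. C14-C13 of case B turns as well on the way. The potential imitates ωB97M-V with def2-TZVPD.

At the top of the barrier C23 of case C faces C21 and N17 faces C16. Where C23 of case C passes C21, the nearest approach is C22···H21 at 2.14 Å. The twist about C19-C18 of case C reads 1° at the top of the barrier, against about 65° in the starting form and about 65° in the final form. The group joined through C23-C22 of case C turns as well.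

The zero is the first minimum, with gas-phase electronic energy. The energy profiles give a climb of 7.9 kcal/mol to the saddle point for case A and a 2.9 kcal/mol barrier for case B. The remaining profile gives a climb of 13.6 kcal/mol to the saddle point for case C. One starting conformer of each molecule was followed. The end minus the start of case A is 0.6 kcal/mol, too little to call one the lower. From the lowest barrier to the highest the order is case B, case A, case C. The end minus the start of case B is 0.1 kcal/mol, too little to call one the lower. Each molecule has one located transition state here, and more may exist. End minus start of case C is 0.4 kcal/mol, too little to call one the lower. These molecules differ in more than the groups beside the axis.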